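Which bonds have to be made and broken in the step `Brc1ccc([C:3]#[N+:4][S-:6])cc1.C[C:7]#[C:9]Br>>C[c:7]1[c:3](-c2ccc(Br)cc2)[n:4][s:6][c:9]1Br`, and what barrier does the step have?

The step drawn here, read from left to right, is a 1,3-dipolar cycloaddition of a nitrile sulfide to an alkyne.

The bonds to be made are C3-C7 and S6-C9. No pair of atoms bonded in the reactants comes apart, but C3-N4 and C7-C9, both drawn as triple bonds in the reactants, are no longer triple in the product. The nitrile sulfide is a chain of three atoms: C3 is triple-bonded to N4, which carries a formal positive charge, and N4 is singly bonded to S6, which carries a formal negative charge. Beyond the chain, C3 bears a phenyl ring with a bromine para to it. The alkyne brings two reacting carbons: C7 bears a methyl group and C9 bears a bromine. The pairing as drawn is definite: C3 meets the methyl-bearing C7, and S6 meets the bromine-bearing C9. None of the reacting carbons carries a hydrogen. The two bromine atoms, the methyl group and the link from C3 to the phenyl ring stand unchanged on both sides of the arrow. The product is an isothiazole, a five-membered ring with no formal charges, built from three atoms of the nitrile sulfide and two of the alkyne. Its new bonds are C3-C7 and S6-C9, so C3 now bears C7 as well as the bromophenyl ring, and S6 now bears C9.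

On geometries from B3LYP-D3(BJ)/def2-SVP throughout: electronic energies in the gas phase, with barriers from the separated molecules. Between B3LYP/def2-SVP and B3LYP-D3(BJ)/def2-SVP this step's barrier moves by -9.2 kcal/mol: from 20.2 kcal/mol to 11.0 kcal/mol. For that change the class's median is -8.1 kcal/mol over 298 steps computed alike; eight of ten lie between -10.0 kcal/mol and -6.1 kcal/mol; this step lies inside that span. For a next step of this class computed alike: add the class's median to the barrier at B3LYP/def2-SVP and allow for 2.0 kcal/mol: so near the sum came to the barrier at B3LYP-D3(BJ)/def2-SVP in eight of ten or more of these steps. Tried on this step: 12.1 kcal/mol expected, 11.0 kcal/mol found at B3LYP-D3(BJ)/def2-SVP: off by 1.1 kcal/mol, inside the allowance.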